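`CC[S:3]([CH2:7][CH3:1])=[N:2]C(=O)c1cccc(Cl)c1`

In the reactant, sulfur S3 carries two ethyl groups and a bond drawn double to nitrogen N2, while N2 bears a benzoyl group, its carbonyl carbon attached directly to N2 and its benzene ring holding a chlorine atom in the meta position. The reaction as drawn is `CC[S:3]([CH2:7][CH3:1])=[N:2]C(=O)c1cccc(Cl)c1>>[CH2:1]=[CH2:7].CC[S:3][NH:2]C(=O)c1cccc(Cl)c1`. As drawn, from left to right, this step is a syn elimination of a sulfilimine over five centres, the nitrogen taking the beta hydrogen, giving an alkene and a sulfenamide.

The labels mark one of the two ethyl groups on sulfur. C7 is its methylene carbon, bonded directly to S3, and C1 is its methyl carbon, which carries H1 and two further hydrogens. N2 carries no hydrogen in the reactant and has two neighbours, S3 and the carbonyl carbon. The atoms N2, S3, C7, C1 and H1 make an unbroken chain in the reactant, and its two ends, N2 and H1, are the atoms that become bonded. The H1-C1 bond breaks and the H1-N2 bond forms. The C7-S3 bond breaks, and the C1-C7 bond rises to a double bond. The two labelled carbons leave as the alkene `[CH2:1]=[CH2:7]`, in which C1 and C7 each bear two hydrogens. The other product is `CC[S:3][NH:2]C(=O)c1cccc(Cl)c1`. The sulfur-nitrogen bond is drawn single in it, S3 now has two neighbours, the second ethyl group and N2, and N2 bears S3, the former H1 and the carbonyl carbon.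

In this class one molecule passes through the saddle point; level, geometries and harmonic frequencies: B3LYP-D3(BJ)/def2-SVP; an ideal gas, 298.15 K, 1 atm; barriers count from the reactant at its lowest located minimum. Three terms lead from the electronic barrier to the free energy of activation: zero-point energy, thermal enthalpy, and minus the temperature times the entropy, each as a change. In electronic energy the barrier is 25.6 kcal/mol, in free energy 22.0 kcal/mol: this step's correction comes to -3.6 kcal/mol. Counted over 95 of the class's steps, the correction has a median of -3.6 kcal/mol; the middle four fifths reach from -4.2 kcal/mol to -3.1 kcal/mol; the step told here lies inside that range. The electronic barrier of a further step, lowered by 3.6 kcal/mol, estimates the barrier in free energy; the margin, 0.6 kcal/mol, was enough for at least four in five counted steps. 25.6 kcal/mol less 3.6 kcal/mol leaves 22.0 kcal/mol; computed: 22.0 kcal/mol; the gap, 0.0 kcal/mol, lies inside the margin. With the geometries unchanged, a better level, ωB97M-V/def2-TZVP, gives this step an electronic barrier of 36.9 kcal/mol.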